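Begin with what the drawing settles. In `C=C[N:6]=[N+:9]=[N-:2].C/[CH:8]=[CH:4]/[N+](=O)[O-]>>C=C[N:6]1[N:9]=[N:2][C@H:8](C)[C@H:4]1[N+](=O)[O-]` a vinyl group sits on N6, a methyl group on C8 and the nitro group on C4. The bonds N6-C4 and N2-C8 form, and a ring of five atoms closes: N6, N9, N2, C8 and C4. The second member, `C[N:6]=[N+:9]=[N-:2].C/[CH:8]=[CH:4]/[N+](=O)[O-]>>C[N:6]1[N:9]=[N:2][C@@H:8](C)[C@@H:4]1[N+](=O)[O-]`, has a methyl group on N6 in place of the vinyl group. The change therefore sits directly on an atom that gains a bond, and the group on N6 is the one thing that varies between the members.

What can be asked before any energy is known? The forecaster reasoned that N2 would donate into the empty orbital of the alkene at C8. It reasoned that a more electron-rich azide should have a lower barrier. The forecaster thought that a methyl group would withdraw nothing from the azide. It argued that a vinyl group would conjugate with N6 and make N2 a weaker nucleophile. The forecaster expected part of that conjugation to be given up at N6 on the way to the ring. The forecaster concluded that the methyl member would have the lower barrier and guessed the size of the gap.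

What follows is electronic energy at ωB97M-V/def2-TZVP on geometries from B3LYP-D3(BJ)/def2-SVP in the gas phase, with each barrier counted from the separated molecules, wherever nothing else is named. For the order of the two members: the blind forecast that the methyl member would have the lower barrier holds: the barrier in electronic energy above the separated molecules at ωB97M-V/def2-TZVP//B3LYP-D3(BJ)/def2-SVP in the gas phase for the vinyl member, 19.8 kcal/mol, is higher than that for the methyl member, 17.3 kcal/mol. The blind forecast of 1.5 kcal/mol for the gap by which the methyl member would lie below the other, both barriers taken in electronic energy above the separated molecules at ωB97M-V/def2-TZVP//B3LYP-D3(BJ)/def2-SVP in the gas phase, came out 1.0 kcal/mol too small, which counts as a hit.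

What exactly is the gap between the members? The barrier in electronic energy above the separated molecules at ωB97M-V/def2-TZVP//B3LYP-D3(BJ)/def2-SVP in the gas phase of the vinyl member lies 2.5 kcal/mol above that of the methyl member.

A number for the barrier says nothing yet about how each transition state is built, and that has to be known next. Charges are IAO charges and bond orders are Wiberg bond orders in the IAO basis, at B3LYP-D3(BJ)/def2-SVP. The atom to ask about is N6, the one that carries the change, together with its new bond to C4 and the other forming bond, N2-C8. The two members are about the same in the N6-C4 distance, the N2-C8 distance, the charge on N6, the charge on N2, the charge on C4 and the charge on C8, all at the transition state.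

How do the two forming bonds compare inside each member? In the vinyl member, N2-C8 at the transition state of the vinyl member, 2.03 Å, is shorter than N6-C4, 2.13 Å. In the methyl member, N2-C8 at the transition state of the methyl member, 2.04 Å, is shorter than N6-C4, 2.13 Å.

Where on the path do these saddle points stand? The transition state is early in both members.

And where does each step end? The reaction energy in electronic energy between the separate, relaxed molecules of the two sides at ωB97M-V/def2-TZVP//B3LYP-D3(BJ)/def2-SVP in the gas phase for the methyl member, -33.0 kcal/mol, and that for the vinyl member, -33.0 kcal/mol, are about the same.

A sceptic still has to ask how far the gap hangs on the level of theory. The barrier in electronic energy above the separated molecules at B3LYP-D3(BJ)/def2-SVP in the gas phase for the methyl member, 11.6 kcal/mol, is lower than that for the vinyl member, 13.7 kcal/mol.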